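Student: Which number is "the barrier" of this step?

Tutor: Start with the drawing, `C[C@@H:8]1[CH:3]=[C:7](Cl)[O:1]1>>C/[CH:8]=[CH:3]/[C:7](Cl)=[O:1]`. The reactant is a four-membered ring. In it, C8 carries the methyl group and C7 carries the chlorine, and both of these carbons are bonded to O1. On the right, C7 keeps the chlorine and C8 keeps the methyl group. Reading across the arrow, O1-C8 breaks, O1-C7 rises to a double bond, C3-C8 rises to a double bond, and C7-C3 drops to a single bond. The step drawn here, read from left to right, is a four-electron ring opening of a 2H-oxete.

So how high does the saddle point of this step stand? How far does that number move from one kind of energy to the next? And from which point on the path is it counted?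

We need a convention before any value. Energies are given in electronic energy at ωB97M-V/def2-TZVP//B3LYP-D3(BJ)/def2-SVP in the gas phase, unless something else is named, and a barrier is counted from the reactant at its lowest located minimum. The calculation gives a barrier of 22.3 kcal/mol in electronic energy above the reactant at its lowest located minimum at ωB97M-V/def2-TZVP//B3LYP-D3(BJ)/def2-SVP in the gas phase.

Now walk through the kinds of energy in turn. Next comes a barrier of 20.3 kcal/mol in electronic energy with zero-point energy above the reactant at its lowest located minimum at ωB97M-V/def2-TZVP//B3LYP-D3(BJ)/def2-SVP in the gas phase. Then comes a barrier of 20.6 kcal/mol in enthalpy above the reactant at its lowest located minimum at ωB97M-V/def2-TZVP//B3LYP-D3(BJ)/def2-SVP in the gas phase. Beyond that stands a barrier of 19.3 kcal/mol in free energy (harmonic, 1 atm) above the reactant at its lowest located minimum at ωB97M-V/def2-TZVP//B3LYP-D3(BJ)/def2-SVP in the gas phase.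

The vibrations can also be handled another way. The treatment of low modes after Grimme gives each vibration an entropy between that of a harmonic oscillator and that of a free rotor, and the softer the vibration, the closer it comes to the rotor, while zero-point energy and enthalpy stay harmonic. That treatment brings a barrier of 19.8 kcal/mol in free energy (low modes after Grimme, 1 atm) above the reactant at its lowest located minimum at ωB97M-V/def2-TZVP//B3LYP-D3(BJ)/def2-SVP in the gas phase.

The standard state is the remaining change on this road, and it brings a barrier of 19.3 kcal/mol in free energy (harmonic, 1 M) above the reactant at its lowest located minimum at ωB97M-V/def2-TZVP//B3LYP-D3(BJ)/def2-SVP in the gas phase. Beside it stands a barrier of 19.8 kcal/mol in free energy (low modes after Grimme, 1 M) above the reactant at its lowest located minimum at ωB97M-V/def2-TZVP//B3LYP-D3(BJ)/def2-SVP in the gas phase.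

Now to the starting point of the count. The minimum at the reactant end of the path is a starting point of its own. The calculation has a barrier of 22.3 kcal/mol in electronic energy above the minimum at the reactant end of the path at ωB97M-V/def2-TZVP//B3LYP-D3(BJ)/def2-SVP in the gas phase.

And where does the step lead? The step shows a -38.9 kcal/mol reaction energy in electronic energy between the minima at the two ends of the path at B3LYP-D3(BJ)/def2-SVP in the gas phase. It also shows a -33.9 kcal/mol reaction energy in electronic energy between the minima at the two ends of the path at ωB97M-V/def2-TZVP//B3LYP-D3(BJ)/def2-SVP in the gas phase.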